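What could the forecaster see, and what not? Stand where it stood: it had the drawn structures, the bonds that change, the level and the medium, and it had no number from any calculation. You can read the step the same way: `C/[CH:7]=[CH:2]/[CH2:1][O:5]/[CH:8]=[CH:9]/c1cc(F)cc(F)c1>>C[C@H:7]([CH:2]=[CH2:1])[C@@H:9](c1cc(F)cc(F)c1)[CH:8]=[O:5]`.

The step drawn here, read from left to right, is a Claisen-type [3,3]-sigmatropic rearrangement of an allyl vinyl or allyl aryl ether, sulfide or amine.

Walk along the chain of the ether with me. A methyl group sits on C7, C7 is double-bonded to C2, C2 is joined to the methylene carbon C1, and C1 is bonded to the oxygen O5. From O5 the chain goes on to C8, C8 is double-bonded to C9, and C9 carries a difluorophenyl ring. What must change? C9-C7 forms and O5-C1 breaks. C8-O5 rises to a double bond and C1-C2 rises to a double bond, while C9-C8 drops to a single bond and C2-C7 drops to a single bond. The reacting atoms form a ring of six atoms, and the transition state in question is the boat: those six atoms lie roughly as in the boat form of cyclohexane, as opposed to its chair form.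

What would you do with that, with no computer at hand? The forecaster pictured a somewhat dissociative transition state. The forecaster expected a well stretched O5-C1, and it expected a forming C9-C7 bond that was longer still. The forecaster reasoned that the difluorophenyl ring on C9 would stabilize negative charge gathering at that end. That ring should lengthen the forming bond a little. The boat should bring the methyl group on C7 and the ring on C9 into close contact, and that contact should cost energy. The forecaster thought the ring would take a little off the barrier and that the boat would add to it. The forecaster judged the transition state to be central.

Now open the calculation, and begin with the geometry. Start at the oxygen end. The ether has O5-C1 at 1.43 Å at the reactant end of the path, and the saddle point has O5-C1 at 2.10 Å at the transition state. The forecast of 1.95 Å for O5-C1 was 0.15 Å too short, which counts as a hit.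

Next comes the carbon end, where the new bond has to be made. The calculation has C9-C7 at 1.56 Å at the product end of the path, and the saddle point has C9-C7 at 2.52 Å at the transition state. The forecast of 2.35 Å for C9-C7 was 0.17 Å too short.

How far has each bond come? For that you need a second measure, and bond orders are Wiberg bond orders in the IAO basis and charges are IAO charges, at B3LYP-D3(BJ)/def2-SVP. The saddle point carries an O5-C1 bond order of 0.30 at the transition state and a C9-C7 bond order of 0.24. Set against the two ends of the path, O5-C1 stands at 68% of its change in bond order, and C9-C7 stands at 25% of its change in bond order. On average the two forming and breaking bonds stand at 46% of their change in bond order. The blind forecast that the transition state would be central holds: the transition state is central. As for the sequence, along the path C9-C7 lags behind O5-C1, and along the path the bonds change in one stage.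

That leaves the energy, and you need its terms of reference: energies are given in free energy (harmonic, 1 atm) at ωB97M-V/def2-TZVP//B3LYP-D3(BJ)/def2-SVP in the gas phase and a barrier is counted from the minimum at the reactant end of the path, unless something else is named. Where does the step end up? Between the ether and the product the calculation has a reaction energy of -11.6 kcal/mol in free energy (harmonic, 1 atm) between the minima at the two ends of the path at ωB97M-V/def2-TZVP//B3LYP-D3(BJ)/def2-SVP in the gas phase.

And how high is the climb on the way there? Keeping the structures of the saddle point and of the minima on both sides as B3LYP-D3(BJ)/def2-SVP gave them, the barrier in free energy (harmonic, 1 atm) above the minimum at the reactant end of the path in the gas phase is 26.4 kcal/mol at B3LYP-D3(BJ)/def2-SVP, 35.6 kcal/mol at M06-2X/6-31G(d), 35.0 kcal/mol at M06-2X/def2-TZVP, 34.2 kcal/mol at ωB97X-D/def2-SVP and 33.2 kcal/mol at ωB97M-V/def2-TZVP. The blind forecast of 32.0 kcal/mol for the barrier in free energy (harmonic, 1 atm) above the minimum at the reactant end of the path at ωB97M-V/def2-TZVP//B3LYP-D3(BJ)/def2-SVP in the gas phase was 1.2 kcal/mol too low, which counts as a hit.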